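Question: for `c1(ccccc1)/[CH:2]=[CH:3]/C(=O)/C(=C/c1ccccc1)C.[CH:9]1=[CH:8][CH:4]=[CH:7]C1.c1c(Nc2c(c(=O)c2Nc2ccccc2)=O)cccc1>>[C@H:9]12[C@@H:3]([C@@H:2](c3ccccc3)[C@H:7]([CH:4]=[CH:8]1)C2)C(/C(=C/c1ccccc1)C)=O.c1cccc(Nc2c(c(=O)c2Nc2ccccc2)=O)c1`, how high does the barrier lie, and how long are C2-C7 and C3-C9 in the transition structure?

The forecaster thought that the diphenylsquaramide would bind the ketone oxygen of the substrate through its two nitrogen-hydrogen donors. The forecaster had the structures, the changing bonds, the method and what was asked, and no number. The forecaster reasoned that this contact would lower the acceptor orbital of the enone and make C2 more electrophilic. The forecaster pictured charge flowing from the cyclopentadiene into the enone. It reasoned that C2-C7 would therefore be the more advanced bond at the saddle point. The forecaster expected C3-C9 to be clearly longer there, with C3 judged the less electrophilic terminus. The forecaster thought that the phenyl group on C2 would lose conjugation with the alkene as C2 pyramidalised, which would raise the barrier. It reasoned that this group would also limit how uneven the two forming bonds could be. The methyl-bearing styryl arm on the carbonyl should weaken the activation slightly through its conjugation with the ketone. The forecaster concluded that the gain from the contact at the carbonyl and the cost at the phenyl group would about cancel, which would leave the barrier close to that of a simple enone with cyclopentadiene.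

The drawing shows a Diels-Alder reaction of an unsaturated carbonyl compound with a squaramide beside it. The origin of energies and coordinates is a neural network potential named OrbMol v2. The potential approximates ωB97M-V with def2-TZVPD. Energies and geometries both include a correction from a small network taught on like steps at the potential's target DFT level. Barriers are counted from the path's first minimum, as gas-phase electronic energy; at the start of the path the molecules form one complex.

The step has a barrier of 15.8 kcal/mol. The blind guess of 15.0 kcal/mol for the barrier lies 0.8 kcal/mol under the calculated value. The reaction as drawn comes with a -20.0 kcal/mol reaction energy, from start to end of the path, where the products remain together as one complex. The barrier is counted from one conformer and arrangement of the partners, and a lower one is not ruled out.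

Now the bonds. As drawn, C2-C7 and C3-C9 form while C4-C8 turns into a double bond in the product, and C3-C2, C7-C4 and C8-C9 drop to single bonds. How far have they changed at the transition state? GFN2-xTB gave the Wiberg bond orders. The two new bonds show a C2-C7 bond order of 0.38 at the saddle and a C3-C9 bond order of 0.23. The alkene of the substrate has a C3-C2 bond order of 1.40. The ring of the cyclopentadiene has a C7-C4 bond order of 1.42, a C4-C8 bond order of 1.40 and a C8-C9 bond order of 1.50.

For the lengths, the new bonds appear with a C2-C7 length of 1.57 Å at the product end of the path and C3-C9 measuring 1.58 Å at the path's end. The saddle point itself has C2-C7 of length 2.09 Å in the transition structure. The forecast of 2.08 Å for C2-C7 is 0.01 Å shorter than the calculated value. The other new bond shows C3-C9 measuring 2.35 Å in the transition state. The guess of 2.62 Å for C3-C9 is 0.27 Å longer than the calculated value. A hydrogen bond that is not drawn joins a hydrogen on nitrogen of the diphenylsquaramide to a carbonyl oxygen (two bonds from C3) at all three points. The carbonyl group on the alkene lies under the diene (endo), and the other approach is not told here.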